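The case under discussion is `[CH:7]#[N+:4][S-:8].CCO[CH:9]=[C:2](C)C>>CCO[C@@H:9]1[S:8][N:4]=[CH:7][C:2]1(C)C`. The step drawn here, read from left to right, is a 1,3-dipolar cycloaddition of a nitrile sulfide to an alkene. On the left, the nitrile sulfide `[CH:7]#[N+:4][S-:8]` is a chain of three heavy atoms: C7 bears a hydrogen and is drawn with a triple bond to N4, N4 carries the formal positive charge, and S8 at the far end carries the formal negative charge. Its partner, the alkene `CCO[CH:9]=[C:2](C)C`, has unequal ends. C9 bears a hydrogen and an ethoxy group, attached through oxygen, while C2 bears two methyl groups and no hydrogen. On the right stands one neutral molecule, `CCO[C@@H:9]1[S:8][N:4]=[CH:7][C:2]1(C)C`, with a five-membered ring of three carbons, one nitrogen and one sulfur. Two bonds are new in it. C7-C2 forms between the hydrogen-bearing carbon of the nitrile sulfide and the dimethyl-substituted carbon of the alkene. S8-C9 forms between the sulfur and the ethoxy-bearing carbon. No bond between the labelled atoms is gone outright: C7-N4 drops from a triple to a double bond, and C2-C9 drops to a single bond. The formal charges on N4 and S8 are absent on the product side. C2 is a quaternary carbon there, and C9 is a stereocentre, drawn as one configuration. Geometries, harmonic frequencies and energies are all computed at B3LYP-D3(BJ)/def2-SVP in the gas phase; throughout this class two molecules become one; a reaction energy here is the product side's energy less the reactant side's, taken between the separate, relaxed molecules of the two sides. A correction of +4.6 kcal/mol leads from this step's reaction energy of -44.8 kcal/mol in electronic energy to -40.2 kcal/mol with zero-point energy. Zero-point energy is what vibrations hold even at absolute zero; where two molecules join, part of their translation and rotation turns into new vibrations, which add to the product side's zero-point energy. Leaving the class aside and counting all 22,029 computed steps in which two molecules become one, none larger than 28 non-hydrogen atoms, the corrections centre on a median of +4.5 kcal/mol, with four in five between +3.4 kcal/mol and +5.6 kcal/mol; for a step whose class is not counted, that gives: electronic reaction energy plus 4.5 kcal/mol, margin 1.1 kcal/mol. That count is mostly of cycloadditions, though, and a whole class of any kind can lie outside its margin. For the 792 steps counted in this class alone the correction has a median of +3.8 kcal/mol and spans +3.3 kcal/mol to +4.6 kcal/mol in four cases of five; this step lies at the upper end of that range. The class's rule gives a further step's reaction energy with zero-point energy as its electronic reaction energy plus 3.8 kcal/mol, give or take 0.8 kcal/mol, that range's farthest reach from its median; both margins are on the correction between the two kinds of energy, neither on the level's own error. On this step the coarser rule gives -40.3 kcal/mol against -40.2 kcal/mol computed: 0.1 kcal/mol apart, inside the coarser rule's margin of 1.1 kcal/mol. With the class's median instead, -44.8 kcal/mol plus 3.8 kcal/mol makes -41.0 kcal/mol, 0.8 kcal/mol away from the computed -40.2 kcal/mol, inside the class's margin of 0.8 kcal/mol; on this step the rule by the count of molecules is the closer of the two. This step's electronic reaction energy is better taken from ωB97M-V/def2-TZVP, which on the same geometries gives -52.9 kcal/mol.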